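`[CH:2]#[N+:1][O-:9].O=C1C=CC(=O)[CH:6]=[C:8]1Br`

The four reactions of this series share one dipole, the nitrile oxide `C#[N+][O-]`, and one quinone ring, and they differ in the single group that sits on C8. In the bromo member, `[CH:2]#[N+:1][O-:9].O=C1C=CC(=O)[CH:6]=[C:8]1Br>>O=C1C=CC(=O)[C@@H:6]2[O:9][N:1]=[CH:2][C@:8]12Br`, that group is a bromine atom, and the chloro member, `[CH:2]#[N+:1][O-:9].O=C1C=CC(=O)[CH:6]=[C:8]1Cl>>O=C1C=CC(=O)[C@@H:6]2[O:9][N:1]=[CH:2][C@:8]12Cl`, holds a chlorine atom in the same place. The methoxycarbonyl member starts from `COC(=O)[C:8]1=[CH:6]C(=O)C=CC1=O` and the acetyl member from `CC(=O)[C:8]1=[CH:6]C(=O)C=CC1=O`, and in both of them C8 is bonded to the carbon of a side-chain carbonyl group. Beside that carbonyl carbon the methoxycarbonyl group has an oxygen atom that carries a methyl group, and the acetyl group has a methyl group alone. The neighbour of C8, C6, carries a hydrogen atom in every member. C6 and C8 are joined by the double bond that reacts, each of them is bonded to one ring carbonyl carbon, and the other double bond of the ring stays as drawn. The group that varies therefore stands directly on one of the two carbons under attack.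

Two bonds form in this one step. C2, the carbon end of the dipole, bonds to C8, and O9, its oxygen end, bonds to C6. C8-C6 drops to a single bond, and C2-N1, drawn triple in the dipole, stands double in the product. At the transition state the reacting atoms form a ring of five atoms: C2, N1, O9, C6 and C8. By what stands on C8, the members fall into two pairs as drawn: the bromo and chloro members have a halogen atom bonded to that carbon, and the methoxycarbonyl and acetyl members have a carbonyl carbon bonded to it.

From the structures one would expect the two carbonyl groups to give the lowest barriers. The forecaster reasoned that both groups would pull electron density out of the reacting double bond through conjugation. It argued that the ketone would be the stronger acceptor, because the ester oxygen would feed some density back into its carbonyl. The acetyl member should then sit lowest, with the methoxycarbonyl member just above it. The forecaster thought that the two halogens would withdraw by induction but push density back through their lone pairs. It judged that they would activate the double bond less than a conjugated carbonyl. Bromine was thought to be a weaker lone-pair donor than chlorine, and the forecaster reasoned that bromine would stabilize the developing partial charge at C8 slightly better. The bromo member should thus lie a little below the chloro member, and the chloro member should be highest of the four.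

The setting, unless another is named: electronic energy, ωB97M-V/def2-TZVP//B3LYP-D3(BJ)/def2-SVP, the gas phase, with a barrier measured from the separated molecules. The blind forecast that the barriers would rise in the order the acetyl member, the methoxycarbonyl member, the bromo member and the chloro member holds as far as the calculation tells them apart: in rising order of the barrier in electronic energy above the separated molecules at ωB97M-V/def2-TZVP//B3LYP-D3(BJ)/def2-SVP in the gas phase: the methoxycarbonyl member, 10.2 kcal/mol, and the acetyl member, 10.3 kcal/mol, about the same; the bromo member, 13.7 kcal/mol, and the chloro member, 14.5 kcal/mol, about the same. Across the series the calculation finds a range of 4.3 kcal/mol between the lowest and the highest value of the barrier in electronic energy above the separated molecules at ωB97M-V/def2-TZVP//B3LYP-D3(BJ)/def2-SVP in the gas phase in the series.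

One quantity to set beside these barriers is the reaction energy of each member. In rising order of the reaction energy in electronic energy between the separate, relaxed molecules of the two sides at ωB97M-V/def2-TZVP//B3LYP-D3(BJ)/def2-SVP in the gas phase: the methoxycarbonyl member, -42.2 kcal/mol; the acetyl member, -40.9 kcal/mol; the bromo member, -37.8 kcal/mol; the chloro member, -36.6 kcal/mol. Does the reaction energy go along with the barrier here? Among the four members, in every pair that differs in both, the lower barrier in electronic energy above the separated molecules at ωB97M-V/def2-TZVP//B3LYP-D3(BJ)/def2-SVP in the gas phase goes with the lower reaction energy between the separate, relaxed molecules of the two sides.

Now the forming bonds, as distances at the transition state. In rising order of the length of C2-C8 at the transition state: the chloro member, 2.09 Å, and the bromo member, 2.10 Å, about the same; the methoxycarbonyl member, 2.15 Å, and the acetyl member, 2.18 Å, about the same. Does the C2-C8 distance go along with the barrier? Among the four members, in every pair that differs in both, the lower barrier in electronic energy above the separated molecules at ωB97M-V/def2-TZVP//B3LYP-D3(BJ)/def2-SVP in the gas phase goes with the longer C2-C8 distance at the transition state.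

The other forming bond is O9-C6. In rising order of the length of O9-C6 at the transition state: the acetyl member, 2.20 Å; the methoxycarbonyl member, 2.25 Å, and the bromo member, 2.27 Å, and the chloro member, 2.28 Å, about the same.

By bond order is meant the Wiberg bond order in the IAO basis, at B3LYP-D3(BJ)/def2-SVP. How far have the two forming bonds come? On average the two forming bonds stand at 30% of their change in bond order at the transition state of the bromo member, and on average the two forming bonds stand at 30% of their change in bond order at the transition state of the methoxycarbonyl member. For the remaining pair, on average the two forming bonds stand at 32% of their change in bond order at the transition state of the chloro member, and on average the two forming bonds stand at 30% of their change in bond order at the transition state of the acetyl member. The transition state is early in all four members. How evenly do the two forming bonds change in each member? In rising order of the synchronicity at the transition state: the chloro member, 0.85, and the bromo member, 0.86, about the same; the methoxycarbonyl member, 0.92, and the acetyl member, 0.97, about the same.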